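On seeing `N#C[C@@H]1C[C@@H]1O` and its products `N#C[C@@H]1C=C1O` and `[H][H]`, the forecaster pictured a four-centre elimination of dihydrogen from two neighbouring ring carbons. The labelled reaction is `N#C[C@@H]1[CH2:3][C@@H:9]1O>>[H][H].N#C[C@@H]1[CH:3]=[C:9]1O`. C3 carries H3, and C9 carries H9 beside the hydroxyl group. C3-H3 breaks, C9-H9 breaks, H9-H3 forms, and C9-C3 rises to a double bond inside the three-membered ring. The cyano group stands on the third ring carbon, which takes no part in these changes.

How demanding would such a step be? The forecaster reasoned that nothing assists the elimination, so that both bonds from carbon to hydrogen would have to be stretched while the two hydrogens approach each other in a cramped rectangle. It thought that the product, a three-membered ring with a double bond inside it, would add to the cost. The hydroxyl group was expected to help somewhat, by feeding electron density toward the developing double bond. The cyano group was expected to add hardly anything. The forecaster concluded that the barrier should stay very high.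

Where on the path would the saddle point lie? The forecaster reasoned that a step which costs so much energy should have a transition state that looks like the products. It expected C9-H9 to be largely broken there. It expected the two hydrogens to stand only somewhat further apart than in free dihydrogen. The transition state was expected to be late.

What does the geometry look like? At the start the calculation gives a C9-H9 distance of 1.10 Å at the reactant end of the path and a C3-H3 distance of 1.09 Å. The four reacting atoms form a ring at the saddle point, where the calculation gives H9-H3 at 1.05 Å and C9-H9 at 1.52 Å and C3-H3 at 1.58 Å at the transition state. The end of the path shows an H9-H3 distance of 0.76 Å at the product end of the path. The saddle point has a single imaginary frequency of 1966i cm-1, and the path runs in one stage.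

How far have the bonds changed at that point? In all that concerns this question, the charges are IAO charges and the bond orders are of Wiberg's kind, in the IAO basis, at B3LYP-D3(BJ)/def2-SVP. By this count C3-H3 has made 83% of its change in bond order at the transition state, and C9-H9 has made 66% of its change in bond order. For the new bond, H9-H3 has made 24% of its change in bond order. Over all of them, the three forming and breaking bonds have made 58% of their change in bond order on average. The ring bond between the two carbons has a C9-C3 bond order of 1.11.

How is the charge spread over the two hydrogens? The calculation puts -0.08 e on H9 and 0.27 e on H3. The carbons carry 0.24 e on C9 and -0.39 e on C3.

How high is the climb? On the energies, what follows is electronic energy at ωB97M-V/def2-TZVP on geometries from B3LYP-D3(BJ)/def2-SVP in the gas phase wherever nothing else is named, with each barrier counted from the minimum at the reactant end of the path. The calculation gives a 126.4 kcal/mol barrier in electronic energy above the minimum at the reactant end of the path at ωB97M-V/def2-TZVP//B3LYP-D3(BJ)/def2-SVP in the gas phase. For the step from end to end it gives a reaction energy of 58.0 kcal/mol in electronic energy between the minima at the two ends of the path at ωB97M-V/def2-TZVP//B3LYP-D3(BJ)/def2-SVP in the gas phase.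

What became of each item of the forecast? On the barrier: the blind forecast of 112.0 kcal/mol for the barrier in electronic energy above the minimum at the reactant end of the path at ωB97M-V/def2-TZVP//B3LYP-D3(BJ)/def2-SVP in the gas phase came out 14.4 kcal/mol too low. On the distance between the two hydrogens: the blind forecast of 1.05 Å for H9-H3 at the transition state came out exactly right, which counts as a hit. On the bond from C9 to its hydrogen: the forecast of 1.45 Å for C9-H9 came out 0.07 Å too short, which counts as a hit. On the place of the saddle point along the path: the blind forecast that the transition state would be late does not hold: this is a central transition state.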